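The bonds to be made and broken are read from `C[C:9](=O)[O:2]/[CH:6]=[CH:7]\[C:5](c1cccc([N+](=O)[O-])c1)=[O:4]>>C[C:9](=O)[O:4]/[C:5](c1cccc([N+](=O)[O-])c1)=[CH:7]\[CH:6]=[O:2]`: O4-C9 forms and O2-C9 breaks. The step drawn here, read from left to right, is a 1,5-shift of an acyl group between the two oxygens of an enol ester of a 1,3-dicarbonyl compound. The reactant, `C[C:9](=O)[O:2]/[CH:6]=[CH:7]\[C:5](=[O:4])c1cccc([N+](=O)[O-])c1`, is an enol ester with a ketone at the other end of its alkene. C9 is the carbonyl carbon of the acetyl group; it bears a methyl group and a doubly bonded oxygen that carries no label, and its single bond to O2 ties the acetyl group to the alkene. O2 stands on C6, a carbon with one hydrogen, and C6 is doubly bonded to C7, which also bears one hydrogen. C7 is joined by a single bond to C5, the ketone carbon, and O4 is the ketone oxygen, doubly bonded to C5. C5 also bears a benzene ring of six carbons, with a nitro group in the meta position to C5. As drawn, O2 and C5 stand cis across the C7-C6 double bond. O2 and O4 are linked by the chain through C6, C7 and C5, and C9 is the atom that passes from one oxygen to the other. Four bonds of the chain change order as drawn: C5-C7 rises to a double bond, C6-O2 rises to a double bond, O4-C5 drops to a single bond and C7-C6 drops to a single bond. In the product, `C[C:9](=O)[O:4]/[C:5](=[CH:7]\[CH:6]=[O:2])c1cccc([N+](=O)[O-])c1`, O4 holds the acetyl group as an ester oxygen, and C6 is an aldehyde carbon with O2 as its carbonyl oxygen. O4 and C6 stand cis across the new C5-C7 double bond. On geometries from B3LYP-D3(BJ)/def2-SVP throughout: electronic energies in the gas phase, with barriers from the reactant at its lowest located minimum. This step's barrier reads 15.9 kcal/mol at B3LYP/def2-SVP and 13.8 kcal/mol at B3LYP-D3(BJ)/def2-SVP, a move by -2.1 kcal/mol. The 160 steps of its class computed alike show -0.1 kcal/mol in the median for that change, eight of ten between -1.7 kcal/mol and +0.3 kcal/mol: this step lies under the lower end of that span. Between B3LYP/def2-SVP and B3LYP-D3(BJ)/def2-SVP the class's median move is small, -0.1 kcal/mol: on a next step of this class computed alike it is the allowance that counts: 1.6 kcal/mol around the barrier at B3LYP/def2-SVP with the median added, as in eight of ten or more of these steps. For this step the sum did not come within the allowance: 15.8 kcal/mol, 2.0 kcal/mol from its barrier at B3LYP-D3(BJ)/def2-SVP.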